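Two oxygens trade places. That was what the forecaster thought on seeing `C[O:1][CH2:9][N:4](N)[OH:3]` next to `C[O:1][N:4](N)[CH2:9][OH:3]`. I follow the same line, one step at a time.

I start with what is drawn. The methoxy oxygen O1 sits on the methylene carbon C9. The hydroxyl oxygen O3 sits on N4, and N4 also carries an amino group. C9 and N4 are bonded to each other on both sides of the arrow. In the product O1 sits on N4 and O3 sits on C9. So C9-O1 breaks and N4-O3 breaks. N4-O1 forms and C9-O3 forms. The four reacting atoms C9, O1, N4 and O3 make a ring of four atoms at the transition state.

Now the forecaster's reasoning, kept short. The forecaster pictured an exchange in which both oxygens would have to bridge at once. It reasoned that overlap in such an arrangement should be poor. The forecaster judged the nitrogen-oxygen bond to be weak, so that its cleavage should come cheaply. It thought the carbon-oxygen bond would be the costly one to open. The forecaster argued that the lone pair on N4 and the amino group could help somewhat as O1 departs. From all this it expected the climb to stand above ordinary pericyclic values yet under plain homolysis.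

Then the place of the saddle point. The forecaster reasoned that the two ends would be close to mirror images in their bonding. It expected the transition state to be central for that reason. It guessed that each breaking bond would be stretched to roughly the midpoint of its way out, and it expected C9-O1 to end up the longer of the two.

That is the forecast. I commit to it and go on to the computed geometry.

I take the carbon-oxygen bond as my opening question. How long is it where the path starts? The optimised structure has a C9-O1 distance of 1.38 Å at the reactant end of the path. At the top of the path I find a C9-O1 distance of 1.82 Å at the transition state. The forecast of 1.95 Å for C9-O1 came out 0.13 Å too long, which counts as a hit.

Next the nitrogen-oxygen bond that has to open. The starting minimum shows an N4-O3 distance of 1.45 Å at the reactant end of the path. The saddle point shows an N4-O3 distance of 2.09 Å at the transition state. On that stretch, the forecast of 1.85 Å for N4-O3 came out 0.24 Å too short. The guess that C9-O1 would be the longer breaking bond does not hold: N4-O3 is the longer.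

The two new contacts complete the ring. They appear as an N4-O1 distance of 2.20 Å and a C9-O3 distance of 1.82 Å.

How far has each bond come? I need a measure for that: by bond order is meant the Wiberg bond order in the IAO basis, by charge the IAO charge, at B3LYP-D3(BJ)/def2-SVP. On the breaking side, N4-O3 has covered 78% of the way to its product bond order at the transition state, and C9-O1 has covered 58% of the way to its product bond order. On the forming side, C9-O3 has covered 44% of the way to its product bond order, and N4-O1 has covered 17% of the way to its product bond order. Over the whole ring, the four forming and breaking bonds have made 49% of their change in bond order on average. As to where the saddle point lies, the blind forecast that the transition state would be central holds: the saddle point is central.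

What moves at the top? The structure has a single imaginary frequency of 826i cm-1. In that motion C9-O1 makes up 48% of the stretching of the four forming and breaking bonds in the imaginary mode, and C9-O3 makes up 46% of the stretching of the four forming and breaking bonds in the imaginary mode.

I leave the energy for the end. A convention before any number: what follows is electronic energy at ωB97M-V/def2-TZVP on geometries from B3LYP-D3(BJ)/def2-SVP in the gas phase wherever nothing else is named, with each barrier counted from the minimum at the reactant end of the path. The two minima are linked by a reaction energy of 3.3 kcal/mol in electronic energy between the minima at the two ends of the path at ωB97M-V/def2-TZVP//B3LYP-D3(BJ)/def2-SVP in the gas phase. Between them the calculation finds a barrier in electronic energy above the minimum at the reactant end of the path at ωB97M-V/def2-TZVP//B3LYP-D3(BJ)/def2-SVP in the gas phase that comes to 64.0 kcal/mol. The blind forecast of 48.0 kcal/mol for the barrier in electronic energy above the minimum at the reactant end of the path at ωB97M-V/def2-TZVP//B3LYP-D3(BJ)/def2-SVP in the gas phase came out 16.0 kcal/mol too low.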